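`c1c[nH]c(-c2nc([CH:5]=[O:6])c[nH]2)n1.[RuH:4]<-1<-2<-3<-4<-56(<-[NH:1](C)CC[O]6)<-[c]6(C)[cH]1[c]2([cH]3[c]5(C)[cH]46)C`

Next to the metal sit the hydride H4 on Ru4 and the amine nitrogen N1, which carries H1 and a methyl group. The acceptor is the aldehyde C5-O6 on an imidazole ring, and that ring is bonded to another imidazole ring. Here is the step: `c1c[nH]c(-c2nc([CH:5]=[O:6])c[nH]2)n1.[RuH:4]<-1<-2<-3<-4<-56(<-[NH:1](C)CC[O]6)<-[c]6(C)[cH]1[c]2([cH]3[c]5(C)[cH]46)C>>c1c[nH]c(-c2nc([CH2:5][OH:6])c[nH]2)n1.[Ru:4]1<-2<-3<-4<-5<-6([N:1](CC[O]1)C)<-[cH]1[c]6(C)[cH]5[c]4(C)[cH]2[c]31C`. What happens here is the reduction of a carbonyl group by a ruthenium hydride and the amine bound beside it. At the start Ru4 holds mesitylene and an amino alkoxide. The neural network potential OrbMol v2 produced both geometries and energies. An arrow in the drawing marks a ligand atom that lends electrons to the metal, and arrows from neighbouring carbons stand for one side-on hold. By the drawing, C5-H4 and O6-H1 form while Ru4-H4 and N1-H1 break. At the start and at the end the two molecules make up one complex. In the arrangement computed, the aromatic ring on C5 points away from the ring ligand of Ru4.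

The forecaster had the drawing, the kind of step, the method and a note on the starting form, and no number. The forecaster read the step as one concerted delivery from outside the metal, hydride to C5 and proton to O6, with the aldehyde never touching Ru4. It reasoned that the electron-rich ring and the alkoxide arm made the hydride eager to leave, and that an unhindered aldehyde with an electron-withdrawing heteroaryl group made a willing acceptor, though it was probably mistaken to call that group electron-withdrawing, as this imidazole ring is a π donor to the carbonyl. It assumed a pre-organised start, with N1-H1 hydrogen-bonded to O6, and judged the barrier modest, with hydride transfer leading and the proton following at little extra cost. It weighed the new carbon-hydrogen and oxygen-hydrogen bonds against a metal left unsaturated, and it settled on a slightly uphill step. It expected an early to central saddle point, with C5-H4 still long and Ru4-H4 only a little stretched.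

Now for the calculation. OrbMol v2 was fitted to ωB97M-V/def2-TZVPD; a small network taught at this level on similar steps corrected the electronic energies. Zero-point energy is missing from the electronic energies, while a hydrogen moves in this step. The measure is gas-phase electronic energy, from the starting form. The calculation returns a barrier of 11.0 kcal/mol and a return barrier of 17.1 kcal/mol. The start is one located arrangement of the partners, in one conformer, which need not be the lowest. The end lies 6.1 kcal/mol below the start. Verdict on the energies: the forecast of 7.0 kcal/mol for the barrier turned out 4.0 kcal/mol too low, and the guess for the end minus the start, 2.0 kcal/mol, came out 8.1 kcal/mol too high.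

Then the geometry. The hydride still bridges metal and carbon at the transition state, nearer to carbon, while the proton is on the move. C5-H4 is 1.19 Å at the top, and Ru4-H4 stands at 1.94 Å at the top. At the top N1-H1 is 1.17 Å, and at the top O6-H1 comes to 1.33 Å. O6-C5 comes to 1.33 Å at the top, and at the top Ru4-N1 comes to 2.11 Å. The angle Ru4-H4-C5 measures 153° at the top, and the angle N1-H1-O6 measures 172° at the top. No bond lengths are given for the start and the end, as too few were checked. A stop on the way, at an ion pair in which only the hydride has moved, is not ruled out by this method, and it would mean a second saddle point. Verdict on the hydride: on C5-H4 in the transition structure the forecaster named 1.62 Å, which is 0.43 Å too long. For Ru4-H4 at the saddle point the guess was 1.71 Å, 0.23 Å too short.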